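`CC[N:6]=[N+:2]=[N-:3].CC(C)/[CH:5]=[CH:1]/C`

Look at the reacting atoms as drawn, class, and note what each one carries. In the azide the chain of three nitrogens runs N6, N2, N3: an ethyl group sits on N6, and N3 at the other end carries no group at all. N2 in the middle bears the formal positive charge, N3 the formal negative charge. In the alkene, C5 and C1 share the double bond: an isopropyl group sits on C5, a methyl group on C1, and each of the two carbons keeps one hydrogen. Here is the step you are looking at: `CC[N:6]=[N+:2]=[N-:3].CC(C)/[CH:5]=[CH:1]/C>>CC[N:6]1[N:2]=[N:3][C@H:5](C(C)C)[C@H:1]1C`. The step drawn here, read from left to right, is a 1,3-dipolar cycloaddition of an azide to an alkene.

Now read the right-hand side against the left. N6 is bonded to C1 there, and N3 to C5, so two bonds form, N6-C1 and N3-C5. The ethyl group stays on N6, the isopropyl group on C5 and the methyl group on C1. The product holds a ring of five atoms, running N6, N2, N3, C5, C1, and it carries no formal charges. C1-C5 drops to a single bond, and N6-N2 drops to a single bond. N2-N3 is drawn double on both sides of the arrow.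

You will want numbers for all this, so two conventions come in here. Unless something else is named, barriers are counted from the complex of the two partners and given in electronic energy, in the gas phase, at B3LYP-D3(BJ)/def2-SVP. Bond orders are Wiberg bond orders in the IAO basis.

Let us walk the path from the reactant end, and keep your eyes on the pairs N6-C1 and N3-C5. How long are they at a point on the way to the top? 25% into the stretch of the path in which the bonds change, the electronic energy at B3LYP-D3(BJ)/def2-SVP in the gas phase stands at 16.2 kcal/mol above the complex of the two partners; N6-C1 is 2.34 Å long (bond order 0.15), N3-C5 is 2.38 Å long (0.16). Where does the transition state lie? The transition state lies at 43% of the stretch of the path in which the bonds change. How high is that top? The calculation gives a barrier of 18.9 kcal/mol in electronic energy above the complex of the two partners at B3LYP-D3(BJ)/def2-SVP in the gas phase. Beside it stands a barrier of 24.2 kcal/mol in electronic energy above the complex of the two partners at ωB97M-V/def2-TZVP//B3LYP-D3(BJ)/def2-SVP in the gas phase. How far have N6-C1 and N3-C5 come there, counted in bond order? The two forming bonds have made 33% of their change in bond order at the transition state, on average: by that measure (under 40% early, over 60% late) it is early; where it lies on the way, in per cent of the stretch, is another measure. The path runs in one stage.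

Now take N6-C1 and N3-C5 once more: how long are they at a point past the top? 96% into the stretch of the path in which the bonds change, the electronic energy at B3LYP-D3(BJ)/def2-SVP in the gas phase stands at 14.1 kcal/mol below the complex of the two partners; N6-C1 is 1.61 Å long (bond order 0.88), N3-C5 is 1.60 Å long (0.92). The point at 96% of that stretch is not the path's end: its energy stands 11.2 kcal/mol above the minimum at the product end of the path. The calculation closes the step with a -25.3 kcal/mol reaction energy in electronic energy between the minima at the two ends of the path at B3LYP-D3(BJ)/def2-SVP in the gas phase.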